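Which bonds change, in what order, and how high is the barrier in the step below?

In the structures as drawn, `c1ccc(/[C:1](=[CH:7]\COC[CH:6]=[CH2:2])[CH:4]=[CH2:8])nc1>>c1ccc([C:1]2=[CH:4][CH2:8][CH2:2][C@H:6]3COC[C@H:7]32)nc1`, the pyridyl ring sits on C1, which is double-bonded to C7 and singly bonded to C4. C4 is double-bonded to the end carbon C8. C7 carries a methylene group, joined through the ether oxygen to a second methylene group on C6, and C6 is double-bonded to the end carbon C2. The step drawn here, read from left to right, is an intramolecular Diels-Alder reaction. Two bonds form, C7-C6 and C8-C2. C1-C4 rises to a double bond. C7-C1 drops to a single bond, C4-C8 drops to a single bond and C6-C2 drops to a single bond. The drawn product holds an all-carbon six-membered ring fused to a five-membered ring that contains the oxygen.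

The forecaster expected both bonds to form in one event with no intermediate, in a path of one stage. The forecaster reasoned that the short tether would hold C7 and C6 close, so that C7-C6 would form ahead of C8-C2. It argued that a partial bond at C7 would spread the developing allylic character over C1 and C8, where the pyridyl group could delocalize it. It reasoned that forming C8-C2 first would leave that character on C4 and C7, out of the pyridyl group's reach. The forecaster assumed that the alkene and the pyridyl group would offer no strong donor-acceptor pairing to lower the barrier. It thought that the tether and dispersion should help. The forecaster expected a central transition state, with bond making and breaking in rough balance.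

Turning to the calculation, what follows is electronic energy at B3LYP-D3(BJ)/def2-SVP in the gas phase, with each barrier counted from the minimum at the reactant end of the path, wherever nothing else is named. Charges are IAO charges and bond orders are Wiberg bond orders in the IAO basis.

For the atom pairs C7, C6 and C8, C2, the point at 23% of the stretch of the path in which the bonds change has an electronic energy at B3LYP-D3(BJ)/def2-SVP in the gas phase of 12.8 kcal/mol above the minimum at the reactant end of the path, with 2.48 Å for C7-C6 (bond order 0.12), 2.53 Å for C8-C2 (0.13).

Where does the transition state lie? 46% of the stretch of the path in which the bonds change lies before the transition state. The blind forecast that the transition state would be central does not hold: judged by how far the bond changes have come at the transition state, 34% on average (under 40% early, over 60% late), the transition state is early; the per cent of the stretch says where it lies on the way, which is another measure.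

How high is the barrier? The calculation gives a 22.4 kcal/mol barrier at ωB97M-V/def2-TZVP//B3LYP-D3(BJ)/def2-SVP in the gas phase, in electronic energy, above the minimum at the reactant end of the path and a 17.0 kcal/mol barrier at B3LYP-D3(BJ)/def2-SVP in the gas phase, in electronic energy, above the minimum at the reactant end of the path. The blind forecast of 24.0 kcal/mol for the barrier in electronic energy above the minimum at the reactant end of the path at B3LYP-D3(BJ)/def2-SVP in the gas phase proved 7.0 kcal/mol too high.

Do C7-C6 and C8-C2 change one after the other? The blind forecast that C7-C6 would change before C8-C2 along the path does not hold: along the path C8-C2 and C7-C6 change together. C7-C6 has made half of its change by 57% of the stretch of the path in which the bonds change, and C8-C2 has made half of its change by 55% of that stretch. At the transition state, C8-C2 and C7-C6 are about equally far along. The blind forecast that the path would run in one stage holds: along the path the bonds change in one stage.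

Back at the atom pairs C7, C6 and C8, C2, the point at 98% of the stretch of the path in which the bonds change has an electronic energy at B3LYP-D3(BJ)/def2-SVP in the gas phase of 25.0 kcal/mol below the minimum at the reactant end of the path, with 1.71 Å for C7-C6 (bond order 0.90), 1.67 Å for C8-C2 (0.95).

From the point at 98% of that stretch the energy has 11.4 kcal/mol yet to fall to the minimum at the product end of the path. The step carries a reaction energy of -36.4 kcal/mol at B3LYP-D3(BJ)/def2-SVP in the gas phase, in electronic energy, between the minima at the two ends of the path.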